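`CC(C)(C)[C@@H:1]([CH2:7][N+](=O)[O-])[O:4][CH:2]=[O:8]`

A: On C1 sits a tert-butyl group in one reactant, `CC(C)(C)[C@@H:1]([CH2:7][N+](=O)[O-])[O:4][CH:2]=[O:8]`, and a trifluoromethyl group in the other, `[O:8]=[CH:2][O:4][C@H:1]([CH2:7][N+](=O)[O-])C(F)(F)F`. Next to C1 stands C7, with the nitro group and H7. O4 links C1 to the formyl carbon C2, which bears O8. As drawn, the tert-butyl member reacts by `CC(C)(C)[C@@H:1]([CH2:7][N+](=O)[O-])[O:4][CH:2]=[O:8]>>CC(C)(C)/[CH:1]=[CH:7]\[N+](=O)[O-].[O:4]=[CH:2][OH:8]`.

B: Where does the varied group stand relative to the reacting atoms?

A: On a reacting atom: C1-O4 breaks, and the group is bonded directly to C1. H7-C7 breaks as well and H7-O8 forms. C7-C1 and C2-O4 each rise to a double bond, and C2-O8 drops to a single bond. The two reactions differ in that one group and in nothing else, and in each the reacting atoms form a ring of six atoms at the transition state.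

B: What would one expect from the structures alone?

A: The forecaster reasoned that stretching C1-O4 would place electron deficiency on C1. It expected the tert-butyl group to support that deficiency. It expected the trifluoromethyl group to destabilize it and to give a less stable alkene. The forecaster concluded that the tert-butyl member would have the lower barrier, and it guessed a definite size for the gap. Unless the sentence names something else, read every energy as electronic energy at ωB97M-V/def2-TZVP on geometries from B3LYP-D3(BJ)/def2-SVP in the gas phase and every barrier as measured from the reactant at its lowest located minimum. The blind forecast that the tert-butyl member would have the lower barrier holds: the barrier in electronic energy above the reactant at its lowest located minimum at ωB97M-V/def2-TZVP//B3LYP-D3(BJ)/def2-SVP in the gas phase for the trifluoromethyl member, 52.1 kcal/mol, is higher than that for the tert-butyl member, 49.0 kcal/mol.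

B: How far apart do the two members sit?

A: In the calculation, the barrier in electronic energy above the reactant at its lowest located minimum at ωB97M-V/def2-TZVP//B3LYP-D3(BJ)/def2-SVP in the gas phase of the trifluoromethyl member lies 3.1 kcal/mol above that of the tert-butyl member. As for the size of the gap, the blind forecast of 4.0 kcal/mol for the gap by which the tert-butyl member would lie below the other, both barriers taken in electronic energy above the reactant at its lowest located minimum at ωB97M-V/def2-TZVP//B3LYP-D3(BJ)/def2-SVP in the gas phase, came out 0.9 kcal/mol too large, which counts as a hit.

B: Now the transition states. How far has C1-O4 come in each?

A: The bond orders are of Wiberg's kind, in the IAO basis and the charges are IAO charges, at B3LYP-D3(BJ)/def2-SVP. At the transition state of the tert-butyl member, C1-O4 is less advanced than H7-C7. At the transition state of the trifluoromethyl member, H7-C7 is further along than C1-O4, and at the transition state of the trifluoromethyl member, C1-O4 is less advanced than H7-O8.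

B: And the hydrogen travelling from C7 to O8?

A: At the transition state of the tert-butyl member, H7-C7 and H7-O8 are about equally far along, and H7-C7 and H7-O8 are about equally far along at the transition state of the trifluoromethyl member. Across the reacting atoms, the two members are about the same in the mean share of their change in bond order that the three forming and breaking bonds have made, the charge on H7 and the charge on C7, all at the transition state.

B: How evenly do the bonds change?

A: Here the computed structures give a clear pair of values: the synchronicity at the transition state of the trifluoromethyl member, 0.85, is smaller than that at the transition state of the tert-butyl member, 0.92.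

B: Where does the step end?

A: For the separated products, the reaction energy in electronic energy between the separate, relaxed molecules of the two sides at ωB97M-V/def2-TZVP//B3LYP-D3(BJ)/def2-SVP in the gas phase for the trifluoromethyl member, 25.1 kcal/mol, is higher than that for the tert-butyl member, 22.5 kcal/mol.

B: Is there anything on the barriers from the geometry calculation?

A: A second pair of barriers comes from there: the barrier in electronic energy above the reactant at its lowest located minimum at B3LYP-D3(BJ)/def2-SVP in the gas phase for the tert-butyl member, 44.5 kcal/mol, is lower than that for the trifluoromethyl member, 48.4 kcal/mol.

B: Then the charges on the reacting atoms, one at a time.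

A: At C1, the charge on C1 at the transition state of the tert-butyl member, 0.09 e, is more positive than that at the transition state of the trifluoromethyl member, 0.02 e. At O4, the charge on O4 at the transition state of the tert-butyl member, -0.39 e, is more negative than that at the transition state of the trifluoromethyl member, -0.34 e. At O8, the charge on O8 at the transition state of the trifluoromethyl member, -0.38 e, is more positive than that at the transition state of the tert-butyl member, -0.41 e.

B: Does the charge on O4 go along with the barrier here?

A: In this pair the lower barrier in electronic energy above the reactant at its lowest located minimum at ωB97M-V/def2-TZVP//B3LYP-D3(BJ)/def2-SVP in the gas phase goes with the more negative charge on O4 at the transition state.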